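`C[C:6](C)=[C:3]=O.Cl[C:5]#[CH:7]>>C[C:6]1(C)[C:3](=O)[CH:7]=[C:5]1Cl`

`C[C:6](C)=[C:3]=O.C[Si](C)(C)[C:5]#[CH:7]>>C[Si](C)(C)[C:5]1=[CH:7][C:3](=O)[C:6]1(C)C`

Taken from left to right as drawn, the one reaction is a [2+2] cycloaddition of a ketene with an alkyne to a cyclobutenone and so is the other.

The single change between the two structures is the group on C5: a chlorine atom in the chloro member and, in the trimethylsilyl member, a trimethylsilyl group bound to C5 through its silicon atom. On the left-hand side of each reaction stand two separate molecules. One is the ketene, the same in both members, with C6 carrying two methyl groups and doubly bonded to C3, and C3 doubly bonded to oxygen. The other is the alkyne, with a triple bond between C5 and C7, which carries hydrogen. On the right-hand side stands one molecule, the cyclobutenone, whose four-membered ring runs C6, C3, C7, C5 and back to C6. The bond changes are the same for both members. Two bonds form, C6-C5 and C3-C7. C6-C3 drops to a single bond, and C7-C5 drops to a double bond. The changed group stands directly on an atom whose bonds change, on both sides: on the left-hand side on C5 of the triple bond, on the right-hand side on C5 as a ring atom, which carries the new bond to C6 and the double bond to C7.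

A difference of 1.0 kcal/mol or less is too close to call; above that, the lower reaction energy is the more negative or less positive one; what is compared throughout is the electronic reaction energy at B3LYP-D3(BJ)/def2-SVP; both reaction energies are defined alike: the difference between the separate, relaxed molecules of the two sides, with the left-hand side subtracted; the four numbers rest on the structures optimised in the gas phase.

The chloro member has a reaction energy of -55.1 kcal/mol in the gas phase, the trimethylsilyl member one of -39.9 kcal/mol: the chloro member is lower in reaction energy by 15.2 kcal/mol.

The reaction energies in a conductor-like polarizable continuum model of toluene are -55.3 kcal/mol (the chloro member) and -39.8 kcal/mol (the trimethylsilyl member): the chloro member is lower in reaction energy by 15.5 kcal/mol.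

The difference, the trimethylsilyl member's reaction energy less the chloro member's, is itself a reaction energy: that of a formal exchange, the trimethylsilyl member's reaction run forwards and the chloro member's run backwards.

On going from the gas phase to the conductor-like model of toluene the reaction energy of the chloro member shifts by -0.2 kcal/mol, the one of the trimethylsilyl member by +0.1 kcal/mol: the difference goes from +15.2 kcal/mol to +15.5 kcal/mol, a change of 0.3 kcal/mol.

From 55 reactions of this class 63 pairs were formed and counted: one reaction energy shifts by 0.5 kcal/mol and a pair's difference by 0.3 kcal/mol (median sizes); in eight pairs out of ten the difference changes by 0.9 kcal/mol at most; of 57 pairs with a lower member in the gas phase, that member is still the lower in the conductor-like model of toluene in 54, the other one in none, and the call is too close in 3; this pair was itself counted.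

In the case of one more pair from this class, take the difference in the conductor-like model of toluene to be its value in the gas phase: within 0.9 kcal/mol of that value eight times out of ten; the ranking is kept in 54 of 57 ranked pairs; one reaction energy alone shifts by 0.5 kcal/mol in the median, more than the 0.3 kcal/mol of a difference but short of double; the 0.9 kcal/mol reflects how the differences scatter, not how accurate the continuum model is.

For this pair the rule is off by 0.3 kcal/mol, a miss within the 0.9 kcal/mol that covers eight pairs in ten; in the gas phase as in the conductor-like model of toluene, the lower reaction energy belongs to the chloro member.

How often such an estimate holds was counted on some computed cases of the class; for further cases it may hold less often.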